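`CC(=O)O[C@@H:7]1[O:6][CH:2]=[C:1]1C>>CC(=O)O/[CH:7]=[C:1](\C)[CH:2]=[O:6]`

`CC(C)(C)O[C@@H:7]1[C:1](C)=[CH:2][O:6]1>>CC(C)(C)O/[CH:7]=[C:1](\C)[CH:2]=[O:6]`

The two reactions shown share their class: either one, taken from left to right as drawn, is a four-electron ring opening of a 2H-oxete.

The acetoxy member and the tert-butoxy member share one core: a four-membered ring of three carbons and one oxygen goes in, and an open chain with an aldehyde end comes out. On the left-hand side of each, C1 carries a methyl group and is double-bonded to C2, C2 is bonded to O6, and C7 is bonded to both O6 and C1. On the right-hand side of each, the ring is gone, and the chain runs from O6 through C2 and C1 to C7. O6-C7 breaks. C2-C1 drops to a single bond. O6-C2 rises to a double bond, and C1-C7 rises to a double bond. The one group that is changed is the substituent on C7: an acetoxy group in the acetoxy member, a tert-butoxy group in the tert-butoxy member. On the left-hand side, this group is attached through its oxygen directly to C7, an atom of the breaking bond O6-C7. On the right-hand side, it is still on C7, now a carbon of the double bond C1-C7. The acetoxy carbonyl and the three tert-butyl methyl groups lie further off, past that oxygen.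

A reaction energy is, for both members, the difference between the reactant and the product, each at its lowest located minimum, left-hand side subtracted from right-hand side; in the solvent model no structure is relaxed again: reactants and products stand as optimised in the gas phase; two reaction energies within 1.0 kcal/mol of each other are too close to call; otherwise the more negative one is named as the lower; only the medium changes; the reaction energies stay electronic and at B3LYP-D3(BJ)/def2-SVP.

Taken in the gas phase, the reaction energy is -30.8 kcal/mol in the acetoxy member's case and -31.7 kcal/mol in the tert-butoxy member's: a difference of 0.9 kcal/mol, too close to call.

In a conductor-like polarizable continuum model of toluene the reaction energy of the acetoxy member is -31.2 kcal/mol and that of the tert-butoxy member -33.0 kcal/mol, so that the tert-butoxy member lies 1.8 kcal/mol lower.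

Run the tert-butoxy member's reaction forwards and the acetoxy member's backwards, on paper: the energy of that exchange is the tert-butoxy member's reaction energy less the acetoxy member's.

As the medium changes, the acetoxy member's reaction energy shifts by -0.4 kcal/mol, the tert-butoxy member's by -1.3 kcal/mol; that takes the difference from -0.9 kcal/mol to -1.8 kcal/mol: a change of 0.9 kcal/mol.

For 368 counted pairs from 264 reactions of the class, this change of medium shifts a reaction energy by 0.5 kcal/mol and the difference within a pair by 0.3 kcal/mol, median sizes; in eight pairs out of ten the difference changes by at most 0.6 kcal/mol; a lower member is named in the gas phase in 303 pairs; in the conductor-like model of toluene that member stays lower in 295, gives way in none, and the call is too close in 8; the pairs counted for the class include this pair.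

In the case of one more pair from this class, no correction is applied: the difference in the gas phase is taken over in the conductor-like model of toluene, and eight times out of ten that misses by 0.6 kcal/mol or less; of the 303 ranked pairs the ranking survives in 295; for a single reaction energy the median shift is 0.5 kcal/mol: above a difference's 0.3 kcal/mol, yet under twice that; the counts compare one setting with the other and give no verdict on the continuum model.

The rule, applied to this pair, misses by 0.9 kcal/mol, outside the 0.6 kcal/mol allowed; no ranking can be given in the gas phase; in the conductor-like model of toluene the tert-butoxy member is the lower.

How often such an estimate holds was counted on some computed cases of the class; for further cases it may hold less often.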